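The forecaster could see the drawn structures, the list of bonds that change, the method and the medium; it could see no energy, no length and no bond order of the calculation. The step is `C#[C:9][CH2:3][NH2:4].CC(C)[C:5](C)=[O:2]>>[NH:4]=[CH2:3].C#[C:9][C:5](C)(C(C)C)[OH:2]`. To name the two molecules: partner A is `C#[C:9][CH2:3][NH2:4]`, which bears C3, N4, H4 and C9, and partner B is `C[C:5](=[O:2])C(C)C`, which bears O2 and C5. Read off the drawing, partner A is a primary amine whose nitrogen N4 carries H4 and is bonded to the methylene carbon C3, and C3 is bonded in turn to C9, the inner carbon of a terminal alkyne. Partner B is a ketone whose carbonyl carbon C5 carries a methyl group and an isopropyl group. Two bonds form and two break. C5-C9 forms and O2-H4 forms, while C3-C9 breaks and N4-H4 breaks. In the drawn structures C3-N4 rises to a double bond and C5-O2 drops to a single bond. The products are the imine `[CH2:3]=[NH:4]` and the tertiary alcohol `C#[C:9][C:5](C)([OH:2])C(C)C`. The six reacting atoms C9, C3, N4, H4, O2 and C5 can close a ring, and the transition state is a ring of six atoms.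

From this the forecaster reasoned toward a barrier. It reasoned that the amine has to give up a carbon-carbon single bond where an ordinary reaction of this type gives up a pi bond, so the cost should lie above that of the ordinary case. The forecaster thought that the neighbouring triple bond would steady the parting carbon somewhat, and that the lone pair on nitrogen would help the new double bond along. The forecaster argued that the methyl and isopropyl groups on the carbonyl carbon would make the approach of C9 dearer. For the hydrogen in flight the forecaster pictured a roughly symmetric transfer. It expected oxygen to draw the hydrogen over only once the new carbon-carbon bond was on its way, so the nitrogen-hydrogen distance should be the shorter of the two. The forecaster judged that the bonds made and the bonds lost would about balance, so the reaction should be close to thermoneutral and the transition state should be central.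

The geometry of the saddle point comes before the energies. For the bond that H4 leaves, the optimised structure has an N4-H4 distance of 1.02 Å at the reactant end of the path and an N4-H4 distance of 1.15 Å at the transition state. The forecast of 1.22 Å for N4-H4 was 0.07 Å too long, which counts as a hit. On the oxygen side the same structure shows an O2-H4 distance of 1.33 Å, against an O2-H4 distance of 0.98 Å at the product end of the path. For this contact, the blind forecast of 1.28 Å for O2-H4 at the transition state was 0.05 Å too short, which counts as a hit. The two carbon-carbon bonds stand at a C5-C9 distance of 1.68 Å and a C3-C9 distance of 1.88 Å.

How far has each bond come at that point? A convention is needed here: the bond orders are of Wiberg's kind, in the IAO basis and the charges are IAO charges, at B3LYP-D3(BJ)/def2-SVP. Among the bonds that form, C5-C9 has covered 74% of the way to its product bond order at the transition state, and O2-H4 has covered 37% of the way to its product bond order. Among those that break, C3-C9 has covered 50% of the way to its product bond order, and N4-H4 has covered 38% of the way to its product bond order. Over the set, the four forming and breaking bonds have made 50% of their change in bond order on average. Regarding the place of the saddle point on the path, the blind forecast that the transition state would be central holds: the saddle point is central. As for the sequence, along the path C5-C9 changes before C3-C9, and along the path C3-C9 and O2-H4 change together. Charge moves between the molecules as well: partner A has given up 0.29 e of charge at the transition state.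

The energies remain. Throughout, energies are given in electronic energy at ωB97M-V/def2-TZVP//B3LYP-D3(BJ)/def2-SVP in the gas phase, unless something else is named, and a barrier is counted from the separated molecules. The balance of the two sides is a reaction energy in electronic energy between the separate, relaxed molecules of the two sides at ωB97M-V/def2-TZVP//B3LYP-D3(BJ)/def2-SVP in the gas phase that comes to 14.1 kcal/mol. At this level the reaction is more uphill than the forecaster's guess of close to thermoneutral. Splitting the climb at the level of the geometry, the electronic distortion energy of partner A at B3LYP-D3(BJ)/def2-SVP in the gas phase, 54.5 kcal/mol, is larger than that of partner B, 33.1 kcal/mol. Set against these costs is an electronic interaction energy of -43.0 kcal/mol between the two distorted partners at the transition state at B3LYP-D3(BJ)/def2-SVP in the gas phase. At that same level the calculation finds a barrier of 44.5 kcal/mol in electronic energy above the separated molecules at B3LYP-D3(BJ)/def2-SVP in the gas phase. With the energy refined on the same geometry, the result is a barrier of 54.7 kcal/mol in electronic energy above the separated molecules at ωB97M-V/def2-TZVP//B3LYP-D3(BJ)/def2-SVP in the gas phase. The blind forecast of 42.0 kcal/mol for the barrier in electronic energy above the separated molecules at ωB97M-V/def2-TZVP//B3LYP-D3(BJ)/def2-SVP in the gas phase was 12.7 kcal/mol too low.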